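The question: for the step `[CH:7]#[N+:4][NH-:9].COB(OC)[CH:5]=[CH2:6]>>COB(OC)[C@H:5]1[CH:7]=[N:4][NH:9][CH2:6]1`, how far apart lie the barriers from two kinds of calculation on one set of geometries, where does this step stand in its class, and what is to be allowed for on a next step of that class?

As drawn, from left to right, this step is a 1,3-dipolar cycloaddition of a nitrile imine to an alkene.

The bonds to be made are C7-C5 and N9-C6, and every atom of both partners stays in the product. No bond breaks outright as drawn: C7-N4 drops from a triple to a double bond, and C5-C6 drops to a single bond.

The nitrile imine is `[CH:7]#[N+:4][NH-:9]`, a chain of three heavy atoms. C7 is its carbon end and bears one hydrogen. N4, in the middle, bears no hydrogen and carries the formal positive charge. N9 is the other end; it bears one hydrogen and carries the formal negative charge.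

The alkene is `COB(OC)[CH:5]=[CH2:6]`. C5 bears one hydrogen and a boron atom, and that boron carries two methoxy groups. C6 is the methylene end, with two hydrogens and no other substituent. The boron stays on C5, and its two methoxy groups are untouched by the step. C7 thus bonds to the boron-bearing carbon, and N9 bonds to the methylene end. At the saddle point the reacting atoms form a ring of five atoms.

The product is `COB(OC)[C@H:5]1[CH:7]=[N:4][NH:9][CH2:6]1`. New in it is a neutral ring of five atoms, closed by C7-C5 and N9-C6, and C5 is now a stereocentre that bears the boron group.

The geometries come from B3LYP-D3(BJ)/def2-SVP; the barriers, electronic energies in the gas phase, count from the complex of the two partners. Counted from the separated molecules this step's barrier at B3LYP-D3(BJ)/def2-SVP is 0.1 kcal/mol: the two first bind to a complex 8.7 kcal/mol below them, and it is from that complex that the climb to the saddle point starts; so the barriers here count from it. One caution: in a basis of this size each partner borrows the other's basis functions once the two are close, which lowers the complex and the transition state by a few kcal/mol against the separated molecules (basis-set superposition). This step's barrier is 8.8 kcal/mol at B3LYP-D3(BJ)/def2-SVP and 9.1 kcal/mol at B3LYP-D3(BJ)/def2-TZVP: it moves by +0.3 kcal/mol. Among the 285 steps of its class computed alike the median move is +0.7 kcal/mol; between +0.1 kcal/mol and +1.5 kcal/mol lie eight of ten: this step lies inside that span. In eight of ten or more of these steps the class's median, added to the barrier at B3LYP-D3(BJ)/def2-SVP, gave the barrier at B3LYP-D3(BJ)/def2-TZVP to within 0.8 kcal/mol: on a next step of the class computed alike allow for that much. For this step the sum is 9.5 kcal/mol and the barrier at B3LYP-D3(BJ)/def2-TZVP 9.1 kcal/mol: 0.4 kcal/mol apart, within the allowance; without the median added the miss is 0.3 kcal/mol; this step is itself among the 285 steps counted.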